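The question is which bonds change, between which labelled atoms, in the step `CC(=O)[N-:4]/[N+:8](C)=[N:9]/C(F)(F)F.FC(F)[C:1]#[CH:2]>>CC(=O)[N:4]1[N:8](C)[N:9](C(F)(F)F)[CH:2]=[C:1]1C(F)F`, and what barrier it has. In `CC(=O)[N-:4]/[N+:8](C)=[N:9]/C(F)(F)F`, three nitrogens form an open chain, N4, N8 and N9. N4 bears an acetyl group and a formal negative charge, N8 bears a methyl group and a formal positive charge, and N9 bears a trifluoromethyl group and is joined to N8 by a double bond. The partner `[CH:2]#[C:1]C(F)F` is a terminal alkyne: C1 bears a difluoromethyl group, C2 bears a hydrogen, and the two carbons share a triple bond. The step drawn here, read from left to right, is a 1,3-dipolar cycloaddition of an azimine to an alkyne.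

The two ends of the nitrogen chain take up the two alkyne carbons. Two bonds form. N9-C2 joins the nitrogen with the trifluoromethyl group to the carbon with the hydrogen, and N4-C1 joins the nitrogen with the acetyl group to the carbon with the difluoromethyl group. N9-N8 drops to a single bond. C1-C2, a triple bond in the alkyne, is a double bond in the product. The product `CC(=O)[N:4]1[C:1](C(F)F)=[CH:2][N:9](C(F)(F)F)[N:8]1C` is a five-membered ring of N4, N8, N9, C2 and C1. Each of its three nitrogens has three single bonds, and it is drawn with no formal charge on N4 or N8.

As its zero a barrier has the separated molecules; nothing was optimised in a solvent model: the gas-phase geometries are kept, and the energy in such a model is computed on them as they are; the barriers told here are electronic energies, all at B3LYP-D3(BJ)/def2-SVP. This step has a barrier of 7.4 kcal/mol in a conductor-like polarizable continuum model of acetonitrile and one of 6.6 kcal/mol in the SMD (solvation model based on density) continuum model of acetonitrile, and the shift is -0.8 kcal/mol. With 418 steps of this class counted, the barrier shifts by a median of -1.0 kcal/mol, in eight of ten steps by -1.5 kcal/mol to -0.5 kcal/mol; this step belongs to those counted and lies within that span. When a further step of the class is taken up, take 1.0 kcal/mol off the value in the conductor-like model of acetonitrile, and the result estimates that step's barrier in the SMD model of acetonitrile, the margin being 0.5 kcal/mol (so far does the span reach from its median); the margin takes up the spread of the shift: how near a continuum model comes to a real solvent is another matter. This step's barrier by the rule is 7.4 kcal/mol less 1.0 kcal/mol, which is 6.4 kcal/mol; the barrier computed in the SMD model of acetonitrile is 6.6 kcal/mol; the gap, 0.2 kcal/mol, lies inside the margin; without the 1.0 kcal/mol of the rule the gap is 0.8 kcal/mol.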